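What happens, bond by bond, when this anion turns into the isocyanate?

Let us start at the reactant end of the path, with the anion as drawn: `Fc1cc[c:7]([C:9](=[O:6])[N-:1][Cl:4])cc1`. Read the atoms off one at a time. The ring carbon C7 is bonded to the carbonyl carbon C9. C9 carries O6 by a double bond and N1 by a single bond. N1 carries Cl4 and the negative charge, and N1 has no bond to the ring. Now look at the other side of the arrow: `Fc1cc[c:7]([N:1]=[C:9]=[O:6])cc1` and `[Cl-:4]`. There C7 is bonded to N1, C9 stands between N1 and O6, and Cl4 stands alone as a chloride ion. The fluorine on the ring appears unchanged on both sides of the arrow, and O6 stays on C9 in both drawings.

As drawn, from left to right, this step is a Hofmann rearrangement of an N-haloamide anion to an isocyanate and a halide ion.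

Compare the two drawings atom by atom. The new bond is C7-N1, while C7-C9 breaks and N1-Cl4 breaks. That makes one bond formed and two broken. In the drawing, C9-N1 rises to a double bond. Every point we look at will give the length and the bond order of the three bonds that form or break. Three things stay open: how high the climb is, where the transition state lies, and whether the bonds change together or one after the other. We will take them in turn, walking from the reactant end to the product end.

Two conventions come in now. By bond order is meant the Wiberg bond order in the IAO basis. Energies are given in electronic energy at B3LYP-D3(BJ)/ma-def2-SVP (with p functions on hydrogen) in a conductor-like polarizable continuum model of water, unless something else is named, and a barrier is counted from the minimum at the reactant end of the path; the geometries were optimised in that medium too.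

Take C7, N1 and Cl4 and see where they stand. In the calculation, 1% into the stretch of the path in which the bonds change, the electronic energy at B3LYP-D3(BJ)/ma-def2-SVP (with p functions on hydrogen) in a conductor-like polarizable continuum model of water stands at 3.6 kcal/mol above the minimum at the reactant end of the path; C7-N1 is 2.30 Å long (bond order 0.04), C7-C9 is 1.54 Å long (0.90), N1-Cl4 is 1.89 Å long (0.88).

How high is the climb from the reactant end? The calculation gives a 14.6 kcal/mol barrier in electronic energy above the minimum at the reactant end of the path at B3LYP-D3(BJ)/ma-def2-SVP (with p functions on hydrogen) in a conductor-like polarizable continuum model of water; beside it stands a 22.2 kcal/mol barrier in electronic energy above the minimum at the reactant end of the path at ωB97M-V/def2-TZVP//B3LYP-D3(BJ)/ma-def2-SVP (with p functions on hydrogen) in a conductor-like polarizable continuum model of water.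

Where does the transition state lie? The transition state comes at 37% of the stretch of the path in which the bonds change.

And what do C7-N1, C7-C9 and N1-Cl4 look like at that point? 37% into the stretch of the path in which the bonds change, the electronic energy at B3LYP-D3(BJ)/ma-def2-SVP (with p functions on hydrogen) in a conductor-like polarizable continuum model of water stands at 14.6 kcal/mol above the minimum at the reactant end of the path; C7-N1 is 1.95 Å long (bond order 0.33), C7-C9 is 1.60 Å long (0.69), N1-Cl4 is 2.42 Å long (0.32).

How far have these bonds changed there, counted in bond order? The three forming and breaking bonds have made 42% of their change in bond order at the transition state, on average: by that measure (under 40% early, over 60% late) it is central; where it lies on the way, in per cent of the stretch, is another measure.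

Do the bonds change together or one after the other? Along the path N1-Cl4 changes before C7-N1, and along the path C7-C9 lags behind N1-Cl4. The path has a single stage.

Look again at C7-N1, C7-C9 and N1-Cl4. On the computed path, 76% into the stretch of the path in which the bonds change, the electronic energy at B3LYP-D3(BJ)/ma-def2-SVP (with p functions on hydrogen) in a conductor-like polarizable continuum model of water stands at 16.8 kcal/mol below the minimum at the reactant end of the path; C7-N1 is 1.48 Å long (bond order 0.88), C7-C9 is 1.97 Å long (0.13), N1-Cl4 is 2.89 Å long (0.01).

At 76% of that stretch the path is not yet at its end: the energy there lies 28.8 kcal/mol above the minimum at the product end of the path. The calculation gives a reaction energy in electronic energy between the minima at the two ends of the path at B3LYP-D3(BJ)/ma-def2-SVP (with p functions on hydrogen) in a conductor-like polarizable continuum model of water that comes to -45.6 kcal/mol. With the geometries unchanged, a better level, ωB97M-V/def2-TZVP, gives this step a reaction energy of -36.6 kcal/mol.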